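Two new bonds have to be made in `O=C1CC[N+:9](=[CH2:5])[N-:8]1.C[C:1](C1CC1)=[CH2:6]>>C[C@@:1]1(C2CC2)[CH2:5][N:9]2CCC(=O)[N:8]2[CH2:6]1`: C5-C1 and N8-C6. C5-N9 drops to a single bond, and C1-C6 drops to a single bond. As drawn, from left to right, this step is a 1,3-dipolar cycloaddition of an azomethine imine to an alkene.

What has to be known about the partners? In `[CH2:5]=[N+:9]1CCC(=O)[N-:8]1`, C5 is a methylene end on N9, which carries the positive charge, and N8 carries the negative charge and stands next to the carbonyl carbon of a five-membered ring. In the alkene `[CH2:6]=[C:1](C)C1CC1`, C6 is the other methylene end, and C1 bears a methyl group and a cyclopropyl group. The product `C[C@@:1]1(C2CC2)[CH2:5][N:9]2CCC(=O)[N:8]2[CH2:6]1` has a new five-membered ring of C1, C5, N9, N8 and C6, and C1 now has four carbon neighbours.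

The saddle point between these structures has the exo shape. It and the minima on both sides were optimised at B3LYP-D3(BJ)/def2-SVP, and every other level here is a single point on those geometries. Two things stay open. How much does the barrier depend on the level? And how high is it at each one? Unless something else is named, barriers are counted from the separated molecules and given in electronic energy, in the gas phase, at B3LYP-D3(BJ)/def2-SVP.

Does it matter if the basis set of the geometry's own level is swapped? Set against B3LYP-D3(BJ)/def2-SVP, B3LYP-D3(BJ)/6-31G(d)//B3LYP-D3(BJ)/def2-SVP moves the barrier, counted from the separated molecules, by 0.3 kcal/mol: the two values count as about the same; both barriers are in electronic energy in the gas phase. And with another functional and another basis set at once? Set against B3LYP-D3(BJ)/def2-SVP, M06-2X/6-311+G(d,p)//B3LYP-D3(BJ)/def2-SVP raises the barrier, counted from the separated molecules, by 3.1 kcal/mol; both barriers are in electronic energy in the gas phase. The same question goes to a third functional. Set against B3LYP-D3(BJ)/def2-SVP, PBE0-D3(BJ)/def2-TZVP//B3LYP-D3(BJ)/def2-SVP raises the barrier, counted from the separated molecules, by 2.6 kcal/mol; both barriers are in electronic energy in the gas phase. A fourth functional comes with two basis sets, and each has to be asked about in turn. For the first of them, set against B3LYP-D3(BJ)/def2-SVP, ωB97X-D/6-311+G(d,p)//B3LYP-D3(BJ)/def2-SVP raises the barrier, counted from the separated molecules, by 3.7 kcal/mol; both barriers are in electronic energy in the gas phase. For the second, set against B3LYP-D3(BJ)/def2-SVP, ωB97X-D/def2-TZVP//B3LYP-D3(BJ)/def2-SVP raises the barrier, counted from the separated molecules, by 6.3 kcal/mol; both barriers are in electronic energy in the gas phase.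

A shift is a difference, and what a reader quotes is a height. How high is the barrier at each level? The barrier in electronic energy above the separated molecules in the gas phase, always with the saddle point and the minima on both sides as optimised at B3LYP-D3(BJ)/def2-SVP, comes to 8.0 kcal/mol at B3LYP-D3(BJ)/def2-SVP, 7.7 kcal/mol at B3LYP-D3(BJ)/6-31G(d), 11.1 kcal/mol at M06-2X/6-311+G(d,p), 10.6 kcal/mol at PBE0-D3(BJ)/def2-TZVP, 11.7 kcal/mol at ωB97X-D/6-311+G(d,p) and 14.3 kcal/mol at ωB97X-D/def2-TZVP.

Now the far end of the path: what does the product come to against the separated reactants, level by level? The calculation gives a -40.7 kcal/mol reaction energy in electronic energy between the separate, relaxed molecules of the two sides at B3LYP-D3(BJ)/def2-SVP in the gas phase. Beside it stands a -39.9 kcal/mol reaction energy in electronic energy between the separate, relaxed molecules of the two sides at B3LYP-D3(BJ)/6-31G(d)//B3LYP-D3(BJ)/def2-SVP in the gas phase. Next comes a -43.4 kcal/mol reaction energy in electronic energy between the separate, relaxed molecules of the two sides at M06-2X/6-311+G(d,p)//B3LYP-D3(BJ)/def2-SVP in the gas phase. Then there is a -41.7 kcal/mol reaction energy in electronic energy between the separate, relaxed molecules of the two sides at PBE0-D3(BJ)/def2-TZVP//B3LYP-D3(BJ)/def2-SVP in the gas phase. The list continues with a -44.5 kcal/mol reaction energy in electronic energy between the separate, relaxed molecules of the two sides at ωB97X-D/6-311+G(d,p)//B3LYP-D3(BJ)/def2-SVP in the gas phase. It closes with a -41.6 kcal/mol reaction energy in electronic energy between the separate, relaxed molecules of the two sides at ωB97X-D/def2-TZVP//B3LYP-D3(BJ)/def2-SVP in the gas phase.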